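The forecaster pictured a shift of the hydroperoxy group from one carbon to its neighbour, with a three-membered ring closing in the same stroke. The starting material is `C[C@@](O)(C=O)OO`, and with labels it reads `C[C@:7](O)([O:3]O)[CH:1]=[O:9]`. C7 is the carbon that carries the methyl group, the hydroxyl group and the peroxy oxygen O3. C1 is the aldehyde carbon next to it, and O9 is the aldehyde oxygen. The product is `C[C@@:7]1(O)[O:9][C@H:1]1[O:3]O`. To get there, C7-O3 breaks and C1-O3 forms, so the hydroperoxy group ends up on the former aldehyde carbon. C7-O9 forms as well, which closes a ring of C7, C1 and O9. The bond C1-O9 drops to a single bond.

The forecaster reasoned that no outside partner helps the molecule through this move. It reasoned that the hydroxyl and methyl groups on C7 could soften any positive character arising there as O3 leaves. The forecaster thought the peroxy oxygen would be a reasonable leaving group and a fair bridging atom. The aldehyde oxygen was thought to be a weak nucleophile that would have to reach C7 at an awkward angle. From all this the forecaster expected the kind of barrier it associated with unassisted shifts of a group between neighbouring atoms.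

On the geometry, the forecaster argued that one carbon-oxygen bond would be traded for an equivalent one. It pictured O3 bridging the two carbons at roughly equal distance, and it therefore expected the transition state to sit in the middle of the path. The forecaster expected the breaking bond to be stretched, and it expected the forming bond to O3 to be slightly longer still.

Now to the calculation, starting with the geometry. In the starting material it gives a C7-O3 distance of 1.41 Å at the reactant end of the path. The saddle point, where the reacting atoms form a ring of four, shows lengths of 1.59 Å for C1-O3 and 2.27 Å for C7-O9 and 2.24 Å for C7-O3 at the transition state. For the two contacts to C7, the calculation finds that C7-O9 at the transition state, 2.27 Å, and C7-O3, 2.24 Å, are about the same. In the finished product the calculation finds a C1-O3 distance of 1.40 Å at the product end of the path and a C7-O9 distance of 1.45 Å.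

How far has each bond come at that point? A convention is needed here: by bond order is meant the Wiberg bond order in the IAO basis, by charge the IAO charge, at B3LYP-D3(BJ)/def2-SVP. The calculation finds that C7-O3 has made 86% of its change in bond order at the transition state, and that C1-O3 has made 65% of its change in bond order. For the ring closure, C7-O9 has made 18% of its change in bond order. As for the sequence, along the path C7-O3 changes before C1-O3, and along the path C7-O9 lags behind C1-O3. All the same, along the path the bonds change in one stage. The charges tell where the electrons collect on the way: the calculation puts -0.36 e on O9 at the reactant end of the path and -0.59 e on O9 at the transition state.

What does the move cost? For the energies, unless something else is named, an energy here is an electronic energy at M06-2X/def2-TZVP on geometries from B3LYP-D3(BJ)/def2-SVP in the gas phase, and a barrier is counted from the minimum at the reactant end of the path. The calculation gives a 55.5 kcal/mol barrier in electronic energy above the minimum at the reactant end of the path at M06-2X/def2-TZVP//B3LYP-D3(BJ)/def2-SVP in the gas phase. Across the whole step it gives a reaction energy of 16.0 kcal/mol in electronic energy between the minima at the two ends of the path at M06-2X/def2-TZVP//B3LYP-D3(BJ)/def2-SVP in the gas phase.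

That leaves the guesses, item by item. On the height of the climb, the blind forecast of 38.0 kcal/mol for the barrier in electronic energy above the minimum at the reactant end of the path at M06-2X/def2-TZVP//B3LYP-D3(BJ)/def2-SVP in the gas phase came out 17.5 kcal/mol too low. On the bond being made to the migrating oxygen, the blind forecast of 2.05 Å for C1-O3 at the transition state came out 0.46 Å too long. On the bond being given up, the forecast of 1.95 Å for C7-O3 came out 0.29 Å too short. On where the saddle point sits along the path, the blind forecast that the transition state would be central holds: this is a central transition state.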